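`COC[N:8]=[N+:5]=[N-:1].Fc1cccc([C:9]#[CH:6])c1>>COC[n:8]1[n:5][n:1][c:9](-c2cccc(F)c2)[cH:6]1`

`COC[N:8]=[N+:5]=[N-:1].c1coc([C:9]#[CH:6])n1>>COC[n:8]1[n:5][n:1][c:9](-c2ncco2)[cH:6]1`

Each of the two reactions drawn here, read from left to right, is a 1,3-dipolar cycloaddition of an azide to an alkyne.

The 3-fluorophenyl member and the oxazol-2-yl member share one azide, methoxymethyl azide: a methyl group on oxygen, a methylene carbon on that oxygen, and on the methylene carbon a chain of three nitrogens. As drawn, N8 is bonded to the methylene carbon, N5 is the middle nitrogen with a formal positive charge, and N1 is the terminal nitrogen with a formal negative charge. The partner in each member is a terminal alkyne with the triple bond C6-C9: C6 carries hydrogen and C9 carries the group that varies. In both members two bonds form, N8-C6 and N1-C9, and no bond breaks as drawn. The one group that is changed stands directly on C9, an atom of the new bond N1-C9. In the 3-fluorophenyl member it is a benzene ring with fluorine in the meta position to the bond to C9. In the oxazol-2-yl member it is a five-membered ring of three carbons, one oxygen and one nitrogen, joined to C9 through the carbon that lies between oxygen and nitrogen. Each product holds a five-membered triazole ring, with N8, N5, N1, C9 and C6 in that order around it, the methoxymethyl group on N8, hydrogen on C6 and the changed group on C9.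

The barriers are given at B3LYP-D3(BJ)/def2-SVP, in the gas phase, all of them; one set of geometries, from B3LYP-D3(BJ)/def2-SVP, serves both kinds of energy, and the harmonic frequencies come from there too; both members' barriers are counted from the separated molecules; a gap is called only where it is larger than 1.0 kcal/mol; to get the zero-point-corrected energy, the harmonic vibrations' zero-point energy is added to the electronic energy. In electronic energy, the 3-fluorophenyl member has a barrier of 14.4 kcal/mol and the oxazol-2-yl member one of 13.2 kcal/mol: the oxazol-2-yl member has the lower barrier, by 1.2 kcal/mol. The barriers in the zero-point-corrected energy are 15.0 kcal/mol for the 3-fluorophenyl member and 13.7 kcal/mol for the oxazol-2-yl member: the oxazol-2-yl member has the lower barrier, by 1.3 kcal/mol. The barriers move by +0.6 kcal/mol for the 3-fluorophenyl member and by +0.5 kcal/mol for the oxazol-2-yl member between electronic energy and the zero-point-corrected energy: the gap (the oxazol-2-yl member's barrier less the 3-fluorophenyl member's) goes from -1.2 kcal/mol to -1.3 kcal/mol and so moves by 0.1 kcal/mol. Taking the counted pairs of the class together, 420 pairs of 327 reactions, a barrier's move has a median size of 0.7 kcal/mol, a gap's move one of 0.1 kcal/mol, and eight of ten gaps move by no more than 0.2 kcal/mol; of the 226 pairs whose gap is called in electronic energy, the order in the zero-point-corrected energy is the same in 208, the reverse in none and too close to call in 18; this pair is among those counted. For a further pair of this class, take the gap in electronic energy as the estimate of the gap in the zero-point-corrected energy, usually to within 0.2 kcal/mol; against a gap's 0.1 kcal/mol, a barrier's own median move is 0.7 kcal/mol: twice as much or more; these numbers leave aside how near the harmonic treatment comes to the truth. For this pair the gap's move is 0.1 kcal/mol: within the 0.2 kcal/mol that covers eight cases of ten; and the order stands: the lower barrier is the oxazol-2-yl member's in electronic energy and in the zero-point-corrected energy.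

How often such an estimate holds was counted on some computed cases of the class; for further cases it may hold less often.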